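`[N-:3]=[N+:1]=[O:4].COC(=O)[CH:6]=[C:9](C)C`

Which bonds have to be made and broken among O4, C6, N3 and C9 in `[N-:3]=[N+:1]=[O:4].COC(=O)[CH:6]=[C:9](C)C>>COC(=O)[C@H:6]1[O:4][N:1]=[N:3][C:9]1(C)C`? The step drawn here, read from left to right, is a 1,3-dipolar cycloaddition of nitrous oxide to an alkene.

Start on the left. What is the first molecule? It is nitrous oxide, an open chain of three atoms: N3 at one end with the formal negative charge, N1 in the middle with the formal positive charge, O4 at the other end, and each link drawn double. And the second? It is a methyl ester with a carbon-carbon double bond, C6-C9, next to its carbonyl carbon. C6 carries one hydrogen and the ester group; C9 carries two methyl groups. Now take the right-hand side: you have one molecule, a five-membered ring with no formal charges. You can read it round from the drawing: C6, O4, N1, N3, C9, and back to C6. Which bonds are new? Two form: O4-C6 and N3-C9. Which are gone? No pair of atoms comes apart; C6-C9 drops to a single bond, and O4-N1 drops to a single bond. C6 is drawn as a stereocentre with one configuration.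

The comparison is of electronic energies in the gas phase; by reaction energy is meant the difference between the separate, relaxed molecules of the two sides; the geometries come from B3LYP-D3(BJ)/def2-SVP and stay the same at both levels. From B3LYP-D3(BJ)/def2-SVP to B3LYP-D3(BJ)/def2-TZVP this step's reaction energy goes from -2.4 kcal/mol to 1.0 kcal/mol, a shift of +3.4 kcal/mol; the two levels give the reaction energy opposite signs. For this class (284 counted steps), the median shift is +4.0 kcal/mol and eight of ten fall between +3.4 kcal/mol and +4.7 kcal/mol; this step, one of those counted, lies at the lower end of that span. With a further step of this class in hand, the estimate of the reaction energy at B3LYP-D3(BJ)/def2-TZVP is the value at B3LYP-D3(BJ)/def2-SVP plus 4.0 kcal/mol; 0.7 kcal/mol is the margin (how far that span reaches from its median); it is the shift's spread that the margin measures: how near either level comes to the true value is another matter. Worked on this step, -2.4 kcal/mol plus 4.0 kcal/mol makes 1.6 kcal/mol, where B3LYP-D3(BJ)/def2-TZVP gives 1.0 kcal/mol, 0.6 kcal/mol away, inside the margin; taken over unchanged, the value at B3LYP-D3(BJ)/def2-SVP would lie 3.4 kcal/mol from the one at B3LYP-D3(BJ)/def2-TZVP. On the same geometries the more reliable ωB97M-V/def2-TZVP gives this step a reaction energy of -8.8 kcal/mol. In electronic energy the step is therefore downhill, not uphill.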